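Which bonds have to be made and broken in `C=[C:1]([C:2](=O)O)/[CH:4]=[N:9]/N>>C=[C:1]=[CH:4][N:9](N)[C:2](=O)O`? C2-N9 has to form and C2-C1 has to break, and both belong to one step. The steps of its class are taken from two public data sets and computed anew: those in which the same pattern of bonds between the same elements forms, breaks and changes in order.

Now read the reactant with me. What do you have on the left? C1 is the branching carbon, and it carries three things: a methylene end joined to it by a double bond, the carboxylic acid group, whose carbon is C2, and C4. C4 bears one hydrogen and is joined to N9 by a double bond. N9 carries an amino group, so this end of the molecule is the hydrazone of an aldehyde. Nothing else is attached to the chain.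

Where does the carboxylic acid group go? It moves from C1 to N9. C2 is the atom that changes partners, and it keeps both of its oxygens. Count the atoms on the two sides and you will see that no atom enters or leaves, so reactant and product are isomers.

What happens to the bonds between C1, C4 and N9? C1-C4 rises to a double bond, and C4-N9 drops to a single bond. The methylene end keeps its double bond to C1.

And what is new on the right? You now have an allene, with C1 standing between the methylene carbon and C4. N9 now bears C4, the amino group and the carboxylic acid group, which makes the product a carbamic acid.

What does the transition state look like? At the saddle point, the reacting atoms C1, C2, N9 and C4 form a ring of four atoms.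

Gas phase, electronic energies, barriers from the minimum at the reactant end of the path; the geometries come from B3LYP-D3(BJ)/def2-SVP. -0.5 kcal/mol: by so much this step's barrier moves from M06-2X/def2-TZVP, 71.5 kcal/mol, to ωB97M-V/def2-TZVP, 71.0 kcal/mol. Its class, 282 steps computed alike, has a median of -0.1 kcal/mol for that change, with eight of ten from -0.8 kcal/mol to +1.0 kcal/mol: this step lies inside that span. The class's median move, -0.1 kcal/mol, is small: what counts on a next step of this class computed alike is the allowance: the barrier at M06-2X/def2-TZVP with the median added came within 1.1 kcal/mol of the barrier at ωB97M-V/def2-TZVP in eight of ten or more of these steps. On this step itself 71.5 kcal/mol with the median added gives 71.4 kcal/mol, 0.4 kcal/mol from the 71.0 kcal/mol at ωB97M-V/def2-TZVP: within that allowance; taken as it is, the barrier at M06-2X/def2-TZVP misses that at ωB97M-V/def2-TZVP by 0.5 kcal/mol; this step is one of the 282 steps counted.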